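I begin with what the forecaster could see. It could see the two structures, the bonds that change, the level and the medium. It could see no number from the calculation. I take the same place and read the step as drawn: `CC(C)[C:9](=[CH2:2])/[CH:10]=[CH:4]\[CH:8]=[CH:1]/[CH3:5]>>CC(C)/[C:9]([CH3:2])=[CH:10]/[CH:4]=[CH:8]\[CH:1]=[CH2:5]`. As drawn, from left to right, this step is a [1,7]-sigmatropic hydrogen shift.

I walk the chain. It runs C5, C1, C8, C4, C10, C9, C2. C5 is the methyl carbon at one end, and C2 is the methylene carbon at the other. C9 bears the isopropyl group. H5 is one of the hydrogens on C5. H5-C5 breaks and H5-C2 forms. C5-C1, C8-C4 and C10-C9 each rise to a double bond. C1-C8, C4-C10 and C9-C2 each drop to a single bond. So the methyl end becomes a methylene end, and the methylene end becomes a methyl group. I commit to that reading.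

Now the forecaster's reasoning. The forecaster pictured a single cyclic array with H5 shared between C5 and C2. The forecaster judged the net change to be roughly thermoneutral, perhaps slightly downhill. The forecaster concluded that no strong drive would pull the transition state toward either side. The transition state should therefore be central. Both partial bonds to H5 should be stretched to a similar degree. The forecaster expected H5-C2 to be marginally longer than H5-C5 because the product side would be only slightly favoured. The forecaster reasoned that the barrier would come from two demands: the helical triene would have to twist out of conjugation, and the hydrogen would have to bridge a gap.

I leave the forecast there and open the calculation. Before any energy I fix the ground rules: barriers are counted from the reactant at its lowest located minimum; unless something else is named they are given in electronic energy, in the gas phase, at ωB97X-D/def2-TZVP//B3LYP-D3(BJ)/def2-SVP. I take the balance of the two sides ahead of the climb. It comes to a reaction energy of -2.6 kcal/mol in electronic energy between the separate, relaxed molecules of the two sides at ωB97X-D/def2-TZVP//B3LYP-D3(BJ)/def2-SVP in the gas phase. Now the climb itself. The calculation finds a barrier of 24.2 kcal/mol in electronic energy above the reactant at its lowest located minimum at ωB97X-D/def2-TZVP//B3LYP-D3(BJ)/def2-SVP in the gas phase. The blind forecast of 23.0 kcal/mol for the barrier in electronic energy above the reactant at its lowest located minimum at ωB97X-D/def2-TZVP//B3LYP-D3(BJ)/def2-SVP in the gas phase was 1.2 kcal/mol too low, which counts as a hit.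

Next, the hydrogen in transit. I start from the bond that breaks. The path opens with an H5-C5 distance of 1.11 Å at the reactant end of the path. At the saddle point I have an H5-C5 distance of 1.36 Å at the transition state. The forecast of 1.42 Å for H5-C5 was 0.06 Å too long, which counts as a hit.

Then the bond that forms. The product side carries an H5-C2 distance of 1.11 Å at the product end of the path. Back at the saddle point, the optimised structure has an H5-C2 distance of 1.38 Å at the transition state. The forecast of 1.46 Å for H5-C2 was 0.08 Å too long, which counts as a hit.

The lengths are done, and I need one more yardstick for bonds and atoms. Bond orders are Wiberg bond orders in the IAO basis and charges are IAO charges, at B3LYP-D3(BJ)/def2-SVP. I check the three atoms around the moving hydrogen. I start with a charge of 0.14 e on H5 at the reactant end of the path, a charge of -0.38 e on C5 and a charge of -0.30 e on C2. The saddle point has a charge of 0.16 e on H5 at the transition state, a charge of -0.34 e on C5 and a charge of -0.34 e on C2.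

The carbon chain comes next. One group of chain bonds stands at a bond order of 1.36 for C5-C1, a bond order of 1.41 for C8-C4 and a bond order of 1.41 for C10-C9. The remaining chain bonds stand at a bond order of 1.46 for C1-C8, a bond order of 1.43 for C4-C10 and a bond order of 1.35 for C9-C2. Around the hydrogen I have a bond order of 0.45 for H5-C2 and a bond order of 0.46 for H5-C5.

How far has each of those two bonds come? H5-C2 has covered 48% of the way to its product bond order, and H5-C5 has covered 51% of the way to its product bond order. The two forming and breaking bonds have made 49% of their change in bond order on average. At the transition state, H5-C5 and H5-C2 are about equally far along. The path runs in one stage. As to where the saddle point lies on the path, the blind forecast that the transition state would be central holds: the transition state is central.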